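Here is my molecule: `c1(Cn2nnc(c2)[C@@](O)(C(F)(F)F)CC)c[cH:3][c:7]2c(c1)nc(C(=O)N)[cH:8][c:4]2-[c:2]1[cH:5]ccc[c:9]1[F:10]`. I begin at the tail. A carbon there bears an ethyl group, a hydroxyl group and a trifluoromethyl group. That carbon hangs on a triazole ring. I follow the ring to its substituted nitrogen. A methylene group leads from there to the benzo ring of a quinoline. I cross into the pyridine ring of that quinoline. Its nitrogen has a neighbouring carbon that carries a carboxamide group. I walk on past C8 and reach C4. C4 holds a fluorophenyl ring through C4-C2. I stop at that bond.

The source of both geometries and energies is a neural network potential named OrbMol v2.

Start and finish carry the same bonds. Only the ring orientation about C4-C2 can change.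

The motion is a turn about the bond linking two aromatic rings, through the plane.

I read the atoms that flank C4-C2. Next to the axis, C9 bears a fluorine, C5 bears a hydrogen, C7 belongs to a fused ring and C8 bears a hydrogen. H5 sits on C5, and H3 sits on the ring carbon beside C7. Going through the plane brings C7 past C5 and C8 past C9.

A second flat form, C7 beside C9, was left out.

The drawing leaves me with questions. How far do the rings come toward a common plane? What torsion does C7-C4-C2-C9 reach? Does C4-C2 stretch on the way? Does the angle at C2 open? How much room do the passing pairs have? What does the turn cost?

I take the shape first. The angle between the two ring planes reads 10° at the top, against about 60° at the outset and about 65° at the finish. At the top the torsion C7-C4-C2-C9 comes to 167°. At the outset C4-C2 is 1.49 Å, at the top 1.51 Å, at the finish 1.49 Å. The angle C4-C2-C5 passes from 121° through 124° at the top to 122°. Where C7 passes C5, the nearest approach is H3···H5 at 1.62 Å. Where C8 passes C9, the nearest approach is H8···F10 at 1.97 Å.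

Now I come to the energies.

Barriers start from the starting form, as gas-phase electronic energy.

The route crosses a saddle point 15.5 kcal/mol above the start.

The path started from one initial conformer.

The end lies at 0.0 kcal/mol against the start, which counts as level.

I note where these energies come from, and I finish.

The potential was trained to match ωB97M-V/def2-TZVPD.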